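`c1ccc(C[C:3](=[CH2:9])/[CH:10]=[CH:5]\[CH:6]=[CH:8]/[CH3:2])cc1`

A benzyl group and a methylene end, C9, sit on C3, the branching carbon of an open carbon chain, and a methyl group, C2, sits on C8 at the other end of that chain. The reaction as drawn is `c1ccc(C[C:3](=[CH2:9])/[CH:10]=[CH:5]\[CH:6]=[CH:8]/[CH3:2])cc1>>c1ccc(C/[C:3]([CH3:9])=[CH:10]/[CH:5]=[CH:6]\[CH:8]=[CH2:2])cc1`. Reading along the chain from the methyl carbon gives C2, C8, C6, C5, C10, C3 and C9, which makes seven carbons in a row. In the reactant, C8-C6, C5-C10 and C3-C9 are drawn as double bonds, and the single bonds C6-C5 and C10-C3 separate them, so the chain holds a conjugated triene. The triene ends at C8, which carries the methyl group, and at the unsubstituted methylene C9. The double bonds C5-C10 and C8-C6 are both drawn cis. C2 bears three hydrogens, and one of them is H2, the atom that changes its place. The benzyl group stays outside the changes: its methylene carbon links the phenyl ring to C3 in both structures. The product has the same carbon skeleton, and the former H2 now stands on C9 at the opposite end of the chain. C9 has become a methyl group and C2 a terminal methylene. The triene in the product runs from C2 to C3, and C3 is now one of its termini, carrying the benzyl group and the methyl group C9. No carbon-carbon connection is made or cut in this step, and the one atom that changes its partner is H2.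

Energies are electronic, at B3LYP-D3(BJ)/def2-SVP; the barrier is counted from the minimum at the reactant end of the path; each number in a solvent rests on single points at the gas-phase geometries and is set against the gas phase; 0.5 kcal/mol or less counts as about the same. The calculation finds a barrier of 16.4 kcal/mol in the gas phase for this hydrogen shift. With the conductor-like model, acetonitrile leaves the barrier unchanged to the tenth of a kcal/mol; toluene leaves it unchanged to the tenth of a kcal/mol: both count as about the same as in the gas phase. With SMD, acetonitrile lowers the barrier by 0.1 kcal/mol; toluene lowers it by 0.3 kcal/mol: both count as about the same as in the gas phase. For each solvent the two continuum models, the conductor-like one and SMD, give barriers within 0.5 kcal/mol of each other. Charges are IAO charges. The named atoms are the chain carbons C2, C8, C6, C5, C10, C3 and C9 and the hydrogen H2: H2-C2 breaks, H2-C9 forms, C2-C8, C6-C5 and C10-C3 each rise to a double bond, and C8-C6, C5-C10 and C3-C9 each drop to a single bond. At the transition state the named atoms bear about as much charge, signs aside, as at the reactant end of the path. Take 100 steps computed alike whose named atoms bear about as much charge, signs aside, at the transition state: acetonitrile in the conductor-like model lowers the barrier in 46 of them, leaves it about the same in 36 and raises it in 18; this step is among the 36 with about the same barrier; in SMD acetonitrile leaves this step's barrier about the same. With the geometries unchanged, a better level, ωB97M-V/def2-TZVP, gives this step a gas-phase barrier of 24.2 kcal/mol.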